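When propene meets this nitrogen-bearing alkene, how does the nitrogen get across, and how high is the climb?

Good question; here is the reaction as drawn: `C[CH:8]=[CH2:6].C=[C:9](C)[NH:1]N>>C=[C:9](C)[CH2:6][CH:8](C)[NH:1]N`. Let us read the groups on the reacting atoms one at a time. In propene, C8 carries a methyl group and is joined by a double bond to C6, the terminal methylene carbon. In the other partner, C9 carries three things: a methyl group, a methylene end joined by a double bond, and N1. N1 in turn carries a second nitrogen.

Now compare the two sides of the drawing. N1 starts on C9 and ends on C8. C6 starts as the end of the double bond of propene and ends joined to both C8 and C9. The methylene end stays on C9, the second nitrogen stays on N1, and the methyl group stays on C8. So C9-C6 forms, N1-C8 forms, N1-C9 breaks, and C8-C6 drops to a single bond. The reacting atoms N1, C9, C6 and C8 make a ring of four atoms at the transition state.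

Here is what a forecaster expected from these structures before any calculation. The forecaster reasoned that a thermal four-centre process would have no orbital pathway of low energy, and it expected the barrier to pay for that. The forecaster argued that the second nitrogen would donate into N1 and make it willing to leave C9. The forecaster reasoned that the methyl group on C8 would stabilise positive character at that carbon. It expected C9-C6 to form first and N1-C9 to loosen in concert, with N1-C8 closing only afterwards. The forecaster pictured the transition state well along the coordinate. It expected the new carbon-carbon bond to be largely made and the old carbon-nitrogen bond mostly broken there, while N1-C8 should still be long. The forecaster concluded that the path would run in two stages: carbon-carbon bonding with nitrogen loosening, then nitrogen capture.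

Now to the calculation, and to its conventions. The level is B3LYP-D3(BJ)/def2-SVP in the gas phase and the energies are given in electronic energy, unless something else is named; a barrier is counted from the complex of the two partners. By bond order is meant the Wiberg bond order in the IAO basis, by charge the IAO charge.

Our opening stop on the climb has three distances to read, and they are C9-C6, N1-C8 and N1-C9. 25% into the stretch of the path in which the bonds change, the electronic energy at B3LYP-D3(BJ)/def2-SVP in the gas phase stands at 55.4 kcal/mol above the complex of the two partners; C9-C6 is 2.46 Å long (bond order 0.13), N1-C8 is 1.82 Å long (0.43), N1-C9 is 1.48 Å long (0.94).

Where does the transition state lie? The transition state comes at 35% of the stretch of the path in which the bonds change. The climb comes out as a barrier in electronic energy above the complex of the two partners at B3LYP-D3(BJ)/def2-SVP in the gas phase that comes to 59.9 kcal/mol. Beside it stands a barrier in electronic energy above the complex of the two partners at ωB97M-V/def2-TZVP//B3LYP-D3(BJ)/def2-SVP in the gas phase that comes to 61.1 kcal/mol. On the height of the climb, the blind forecast of 62.0 kcal/mol for the barrier in electronic energy above the complex of the two partners at B3LYP-D3(BJ)/def2-SVP in the gas phase came out 2.1 kcal/mol too high. The blind forecast that the transition state would be late does not hold: judged by how far the bond changes have come, the transition state is central.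

What can we say of the bonds at that saddle point? N1-C8 is further along than C9-C6 at the transition state, and at the transition state, N1-C9 is less advanced than N1-C8. So the blind forecast that N1-C8 would trail the other two bonds there does not hold.

Do the bonds change together or one after the other? Each bond has its own mark on the path, so let us set the three marks side by side. N1-C8 reaches half of its change at 27% of the stretch of the path in which the bonds change; C9-C6 reaches half of its change at 48% of that stretch; N1-C9 reaches half of its change at 72% of that stretch. Along the path N1-C8 changes before C9-C6, and along the path N1-C9 lags behind C9-C6. The blind forecast that C9-C6 would form before N1-C8 therefore does not hold. For the two bonds at N1, the blind forecast that N1-C9 would change before N1-C8 along the path does not hold: along the path N1-C8 changes before N1-C9. As for the shape of the whole path, the forecast that the path would run in two stages does not hold: along the path the bonds change in one stage.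

Our second stop has the same three distances to read.

75% into the stretch of the path in which the bonds change, the electronic energy at B3LYP-D3(BJ)/def2-SVP in the gas phase stands at 44.1 kcal/mol above the complex of the two partners; C9-C6 is 1.61 Å long (bond order 0.92), N1-C8 is 1.47 Å long (0.94), N1-C9 is 1.75 Å long (0.49).

At 75% of that stretch the path is not yet at its end: the energy there lies 60.3 kcal/mol above the minimum at the product end of the path. The whole step has a -16.2 kcal/mol reaction energy in electronic energy between the minima at the two ends of the path at B3LYP-D3(BJ)/def2-SVP in the gas phase.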